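Notes to self on the ethylene loss from `C=NC(=O)CC`. Seeing the structures, the forecaster thought at once of the small size of the reacting ring. The labelled reaction is `C=N[C:9](=O)[CH2:3][CH3:8]>>[CH2:8]=[CH2:3].C=N[CH:9]=O`. H8 sits on the terminal carbon C8 and has to end up on the carbonyl carbon C9. C3-C9 breaks, C8-H8 breaks, C9-H8 forms, and C3-C8 rises to a double bond in the ethylene `[CH2:8]=[CH2:3]`. The other product is the formyl compound `C=N[CH:9]=O`. The hydrogen goes to C9 and the oxygen takes no part in the ring, so the reacting atoms are C9, C3, C8 and H8, a ring of four.

The forecaster reasoned that a four-centre hydrogen shift of this kind lacks the favourable overlap open to six-centre transfers, so it expected a very high barrier. It thought that neither the imine group on nitrogen nor the carbonyl oxygen would help at C9. The forecaster judged the bonds given up to be worth more than the bonds gained, and it expected the saddle point to lie toward the product side for that reason. For the hydrogen, the forecaster pictured a position roughly midway between C8 and C9, with C9-H8 expected to be somewhat the longer of the two contacts.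

Now the computed geometry, starting with the hydrogen's old bond. The starting minimum has C8-H8 at 1.10 Å at the reactant end of the path, and the saddle point has C8-H8 at 1.63 Å at the transition state. The forecast of 1.38 Å for C8-H8 is 0.25 Å shorter than the calculated value. The new contact to the carbonyl carbon comes next: the optimised saddle point shows C9-H8 at 1.28 Å, against C9-H8 at 1.12 Å at the product end of the path. On that distance, the blind forecast of 1.42 Å for C9-H8 at the transition state is 0.14 Å longer than the calculated value and counts as a hit. For my own reference on the two hydrogen contacts, C9-H8 at the transition state, 1.28 Å, is shorter than C8-H8, 1.63 Å. The guess that C9-H8 would be the longer contact does not hold, and H8 sits nearer C9 than the forecaster pictured. The carbon-carbon bond to the carbonyl goes from C3-C9 at 1.52 Å at the reactant end of the path to C3-C9 at 1.84 Å at the transition state.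

Lengths alone do not tell me how far each bond has come, so I turn to bond orders. A convention to fix here: by bond order is meant the Wiberg bond order in the IAO basis, by charge the IAO charge, at B3LYP-D3(BJ)/def2-SVP. In the calculation, C8-H8 stands at 73% of its change in bond order at the transition state, and C9-H8 stands at 64% of its change in bond order. For the skeleton bond, C3-C9 stands at 44% of its change in bond order. The ethylene-to-be has a bond order of 1.25 for C3-C8. Averaged over the ring, the three forming and breaking bonds have made 60% of their change in bond order on average. As to where the saddle point sits along the path, the blind forecast that the transition state would be late holds: the saddle point is late. Also worth noting: the path runs in one stage.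

The energy comes at the end. Convention for it: the level is ωB97M-V/def2-TZVP//B3LYP-D3(BJ)/def2-SVP in the gas phase and the energies are given in electronic energy, unless something else is named; a barrier is counted from the minimum at the reactant end of the path. The two ends of the path are separated by a 31.7 kcal/mol reaction energy in electronic energy between the minima at the two ends of the path at ωB97M-V/def2-TZVP//B3LYP-D3(BJ)/def2-SVP in the gas phase. The climb to the four-membered saddle point comes out as a barrier in electronic energy above the minimum at the reactant end of the path at ωB97M-V/def2-TZVP//B3LYP-D3(BJ)/def2-SVP in the gas phase that comes to 97.7 kcal/mol. Set against that number, the blind forecast of 78.0 kcal/mol for the barrier in electronic energy above the minimum at the reactant end of the path at ωB97M-V/def2-TZVP//B3LYP-D3(BJ)/def2-SVP in the gas phase lies 19.7 kcal/mol under the calculated value.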